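In the reactant of `CCOC(=O)[CH2:7][C:8](=[O:5])[N-:6][N+:2](C)(C)C>>CCOC(=O)[CH2:7][N:6]=[C:8]=[O:5].C[N:2](C)C`, the acyl carbon C8 carries the oxygen O5, the formally negative nitrogen N6 and the methylene carbon C7, and C7 bears the ester group with its ethyl chain. N6 is bonded to N2, a formally positive nitrogen carrying three methyl groups, and the two formal charges stand on neighbouring atoms. The step drawn here, read from left to right, is a Curtius-type rearrangement of an N-acyl aminimide, the carbon group passing from the acyl carbon to nitrogen as the tertiary amine leaves. Between the labelled atoms, C7-C8 breaks and C7-N6 forms, which moves the methylene carbon with its ester group from C8 to N6. N6-N2 breaks as well, and N2 departs as the neutral tertiary amine `CN(C)C`. C8-N6 rises to a double bond. In the new molecule `CCOC(=O)[CH2:7][N:6]=[C:8]=[O:5]`, an isocyanate, N6 bears C7 and is doubly bonded to C8, and C8 has two double bonds, to N6 and to O5. Harmonic frequencies, geometries and energies all come from B3LYP-D3(BJ)/def2-SVP, gas phase; both barriers are heights above the reactant at its lowest located minimum; throughout this class one molecule passes through the saddle point. At absolute zero the vibrations still hold energy, the zero-point energy; its change up to the saddle point corrects the electronic barrier. This step shows 35.0 kcal/mol as electronic barrier and 31.0 kcal/mol with zero-point energy, hence a correction of -4.0 kcal/mol. With 33 of the class's steps counted the median correction is -4.0 kcal/mol; four in five range from -4.2 kcal/mol to -3.9 kcal/mol; the step told here lies inside that range. The electronic barrier of a further step, lowered by 4.0 kcal/mol, estimates the barrier with zero-point energy; the margin, 0.2 kcal/mol, was enough for at least four in five counted steps. On this step the rule predicts 31.0 kcal/mol, the calculation finds 31.0 kcal/mol, 0.0 kcal/mol away, inside the margin.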